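Student: Can you walk me along this step, from the two structures on the left to the ring on the right? `CC(C)/[CH:9]=[S+:6]/[O-:7].Clc1ccc([C:4]#[CH:2])cc1>>CC(C)[C@@H:9]1[S:6][O:7][CH:2]=[C:4]1c1ccc(Cl)cc1`

Tutor: Gladly, and we begin with the drawing itself. In `CC(C)/[CH:9]=[S+:6]/[O-:7]` the carbon C9 carries an isopropyl group and one hydrogen. C9 is double-bonded to S6, and S6 carries O7. The three atoms C9, S6 and O7 make a chain, with carbon at one end and oxygen at the other. In `[CH:2]#[C:4]c1ccc(Cl)cc1` the carbon C4 carries the para-chlorophenyl ring, and a triple bond joins C4 to C2, the end carbon, which carries one hydrogen. As drawn, from left to right, this step is a 1,3-dipolar cycloaddition of a sulfine (a thiocarbonyl oxide) to an alkyne.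

Now compare the two sides of the arrow. Two bonds form, C9-C4 and O7-C2. C9-S6 drops to a single bond, and C4-C2 drops to a double bond. The new ring in `CC(C)[C@@H:9]1[S:6][O:7][CH:2]=[C:4]1c1ccc(Cl)cc1` has five members. Reading around it from C9, we pass S6, O7, C2 and C4 and come back to C9. C9 keeps its isopropyl group and its hydrogen, and it is drawn with a defined configuration. C4 keeps the para-chlorophenyl ring and sits next to C9 in the ring. C2 keeps its hydrogen and sits next to O7. S6 is left bonded to C9 and O7 alone. The isopropyl group and the chlorophenyl ring hold none of the bonds that form.

That is all the drawing can tell us. To walk the path between the two sides we need two conventions. Barriers are counted from the complex of the two partners; unless something else is named they are given in electronic energy, in the gas phase, at B3LYP-D3(BJ)/def2-SVP. The bond orders are of Wiberg's kind, in the IAO basis.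

Now keep your eye on two pairs of atoms: C9 with C4, and O7 with C2. At 26% of the stretch of the path in which the bonds change the electronic energy at B3LYP-D3(BJ)/def2-SVP in the gas phase is 16.4 kcal/mol above the complex of the two partners, with C9-C4 at 2.49 Å (bond order 0.16), O7-C2 at 2.09 Å (0.25).

Where does the transition state lie? The transition state comes at 37% of the stretch of the path in which the bonds change. Judged by how far the bond changes have come, the transition state is early.

And how high is that point? The step has to pass a barrier in electronic energy above the complex of the two partners at B3LYP-D3(BJ)/def2-SVP in the gas phase that comes to 18.0 kcal/mol. Right beside it stands a barrier in electronic energy above the complex of the two partners at ωB97M-V/def2-TZVP//B3LYP-D3(BJ)/def2-SVP in the gas phase that comes to 26.8 kcal/mol. The path has a single stage.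

Now we go on past the saddle point. The atoms to watch are still C9 with C4 and O7 with C2. At 76% of the stretch of the path in which the bonds change the electronic energy at B3LYP-D3(BJ)/def2-SVP in the gas phase is 15.0 kcal/mol below the complex of the two partners, with C9-C4 at 1.95 Å (bond order 0.77), O7-C2 at 1.46 Å (0.98). At 76% of that stretch the path is not yet at its end: the energy there lies 42.6 kcal/mol above the minimum at the product end of the path. The calculation assigns the step as a whole a -57.6 kcal/mol reaction energy in electronic energy between the minima at the two ends of the path at B3LYP-D3(BJ)/def2-SVP in the gas phase. A basis as small as def2-SVP describes oxidised sulfur poorly. This step's reaction energy is better taken from ωB97M-V/def2-TZVP, which on the same geometries gives -46.9 kcal/mol.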